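`Br[C:4]#[N+:5][O-:3].C[C:8](C(F)(F)F)=[CH2:7]`

The ring of five atoms in which the bonds change is made up of O3, N5, C4, C7 and C8 in the reaction as drawn, `Br[C:4]#[N+:5][O-:3].C[C:8](C(F)(F)F)=[CH2:7]>>C[C@@:8]1(C(F)(F)F)[O:3][N:5]=[C:4](Br)[CH2:7]1`. As drawn, from left to right, this step is a 1,3-dipolar cycloaddition of a nitrile oxide to an alkene. On the left, C4 carries the bromine and is joined to N5 by a triple bond; N5 carries O3, with the formal positive charge on N5 and the formal negative charge on O3. In the other molecule, C8 carries a methyl group and the trifluoromethyl group and is joined by a double bond to C7, a methylene end with no substituent. Two bonds form. C4-C7 joins the carbon that bears the bromine to the methylene end, and O3-C8 joins the oxygen to the carbon that bears the two groups. C7-C8 drops to a single bond. C4-N5 is drawn as a triple bond on the left and as a double bond on the right. In the drawn product, O3 is bonded to N5 and C8, C4 keeps the bromine and is bonded to C7, and C7 is bonded to C8, so a ring of five atoms closes with both groups on C8. What the drawing leaves open is the height of the climb and the place of the transition state on the path.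

Two conventions apply from here on. The level is B3LYP-D3(BJ)/def2-SVP in the gas phase, the energies are given in electronic energy and a barrier is counted from the complex of the two partners, unless something else is named. By bond order is meant the Wiberg bond order in the IAO basis, by charge the IAO charge.

The atoms to look at are the pairs C4 and C7, O3 and C8: once 4% of the stretch of the path in which the bonds change lies behind, the electronic energy at B3LYP-D3(BJ)/def2-SVP in the gas phase has come to 7.9 kcal/mol above the complex of the two partners; C4-C7 measures 2.56 Å (bond order 0.07), O3-C8 measures 2.63 Å (0.05). How high is the climb on this path? It comes out as an 11.1 kcal/mol barrier at B3LYP-D3(BJ)/def2-SVP in the gas phase, in electronic energy, above the complex of the two partners, with a 13.9 kcal/mol barrier at ωB97M-V/def2-TZVP//B3LYP-D3(BJ)/def2-SVP in the gas phase, in electronic energy, above the complex of the two partners beside it. Where does the transition state lie? The transition state comes at 27% of the stretch of the path in which the bonds change. What share of their change in bond order have the two forming bonds made at that point? The two forming bonds have made 22% of their change in bond order at the transition state, on average: by that measure (under 40% early, over 60% late) it is early; where it lies on the way, in per cent of the stretch, is another measure. The path runs in one stage.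

Past the transition state, the pairs C4 and C7, O3 and C8 remain the ones to look at: once 75% of the stretch of the path in which the bonds change lies behind, the electronic energy at B3LYP-D3(BJ)/def2-SVP in the gas phase has come to 16.5 kcal/mol below the complex of the two partners; C4-C7 measures 1.64 Å (bond order 0.90), O3-C8 measures 1.96 Å (0.63). At 75% of that stretch the path is not yet at its end: the energy there lies 29.2 kcal/mol above the minimum at the product end of the path. The calculation gives a -45.7 kcal/mol reaction energy at B3LYP-D3(BJ)/def2-SVP in the gas phase, in electronic energy, between the minima at the two ends of the path. This step's reaction energy is better taken from ωB97M-V/def2-TZVP, which on the same geometries gives -55.1 kcal/mol.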